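`c1c([C@@H]2n3nc(SCc4ccccc4)nc3N(C(C)=C2C(=O)N)[C:7]([O:2][C:8]([CH3:6])(C)C)=[O:4])ccc(c1)Cl`

The bonds to track are O4-H6, O2-C8 and C6-H6, in this reaction as drawn: `c1c([C@@H]2n3nc(SCc4ccccc4)nc3N(C(C)=C2C(=O)N)[C:7]([O:2][C:8]([CH3:6])(C)C)=[O:4])ccc(c1)Cl>>c1c([C@@H]2n3nc(nc3N(C(=C2C(N)=O)C)[C:7](=[O:2])[OH:4])SCc2ccccc2)ccc(c1)Cl.[C:8](C)(=[CH2:6])C`. O4-H6 forms, while O2-C8 and C6-H6 break. The drawing shows a loss of isobutene from a tert-butyl carbamate.

On the left, C7 is the carbonyl carbon of the carbamate. It carries the ring nitrogen, the double-bonded oxygen O4 and the single-bonded oxygen O2. O2 carries C8, the central carbon of the tert-butyl group. C6 is one of the three methyl carbons on C8, and H6 is one of the hydrogens on C6. On the right, the former H6 sits on O4, and C8 and C6 belong to isobutene. The drawn structures also show C7-O4 becomes a single bond, C7-O2 rises to a double bond and C8-C6 becomes a double bond.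

What does the saddle point look like? How far apart are O2 and C8 there? Which atom holds H6, C6 or O4? And how far have the bonds around C7 and C8 changed?

The Wiberg bond orders are those of GFN2-xTB. For the two bonds that break, the computation shows O2-C8 measuring 1.48 Å at the start of the path and a C6-H6 distance of 1.09 Å at the start of the path. The saddle structure shows O4-H6 of length 1.46 Å and O2-C8 at 2.39 Å and C6-H6 at 1.23 Å at the transition state. The new bond on the right comes to an O4-H6 distance of 0.99 Å at the product end of the path.

The bond orders put a figure on each of these three contacts: the saddle structure has an O2-C8 bond order of 0.09 at the transition state, a C6-H6 bond order of 0.56 and an O4-H6 bond order of 0.24. Around C7 and C8, the same structure has a C7-O4 bond order of 1.43, a C7-O2 bond order of 1.58 and a C8-C6 bond order of 1.38.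

How high is the climb, and where does the step come out? Gas-phase free energy (low modes treated after Grimme, 298 K, 1 atm) is meant, measured from the starting minimum. The origin of both geometries and energies is OrbMol v2, which is a neural network potential. The potential mimics ωB97M-V/def2-TZVPD. A small network taught on related steps at the potential's target DFT level corrected each electronic energy. The climb comes out as an activation barrier of 33.1 kcal/mol. For the balance of the step, the computation shows a reaction energy that comes to 10.5 kcal/mol from one end of the path to the other, where the products remain together as one complex. The barrier belongs to a single initial conformer. Thermal terms stem from the uncorrected potential.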